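In `c1coc(/[CH:5]=[CH:6]/[CH:4]=[CH2:7])c1.O=C(C(F)(F)F)[CH:9]=[CH2:3]>>O=C(C(F)(F)F)[C@H:9]1[CH2:7][CH:4]=[CH:6][C@H:5](c2ccco2)[CH2:3]1` a furyl group sits on C5, one end of the chain C5, C6, C4, C7, and C7 is a bare methylene end. On the other molecule a trifluoroacetyl group sits on C9, and C3 is a methylene end.

What changes? Two bonds form, C7-C9 and C5-C3, and a six-membered ring results. C4-C6 rises to a double bond, while C7-C4, C6-C5 and C9-C3 each drop to a single bond.

As drawn, from left to right, this step is a Diels-Alder reaction.

What could one say from the drawing alone? The forecaster judged this pairing of the ends to be the less favoured one. It thought the furyl group should raise the donor orbital of the diene. It thought the trifluoromethyl group should lower the acceptor orbital of the alkene. The forecaster reasoned that this electronic match should ease the climb even on the less favoured pairing. It expected the reaction energy to come from two pi bonds turning into two sigma bonds, at the price of some conjugation between diene and furan.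

How high is the climb? Unless something else is named, an energy here is an electronic energy at ωB97M-V/def2-TZVP on geometries from B3LYP-D3(BJ)/def2-SVP in the gas phase and a barrier is counted from the separated molecules. The path computed for this step runs through the exo saddle point. The calculation finds a barrier that comes to 15.1 kcal/mol in electronic energy above the separated molecules at ωB97M-V/def2-TZVP//B3LYP-D3(BJ)/def2-SVP in the gas phase. The blind forecast of 14.0 kcal/mol for the barrier in electronic energy above the separated molecules at ωB97M-V/def2-TZVP//B3LYP-D3(BJ)/def2-SVP in the gas phase proved 1.1 kcal/mol too low, which counts as a hit.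

What does each further term do to that number? Zero-point energy comes in with a barrier that comes to 17.1 kcal/mol in electronic energy with zero-point energy above the separated molecules at ωB97M-V/def2-TZVP//B3LYP-D3(BJ)/def2-SVP in the gas phase.

The enthalpy of activation is the heat that must go in at constant pressure to bring the separated molecules to the saddle point. For this kind of energy the step has a barrier that comes to 16.2 kcal/mol in enthalpy above the separated molecules at ωB97M-V/def2-TZVP//B3LYP-D3(BJ)/def2-SVP in the gas phase.

Free energy is the next kind, with a barrier that comes to 30.4 kcal/mol in free energy (harmonic, 1 atm) above the separated molecules at ωB97M-V/def2-TZVP//B3LYP-D3(BJ)/def2-SVP in the gas phase. The treatment of the low modes after Grimme gives a barrier that comes to 31.6 kcal/mol in free energy (low modes after Grimme, 1 atm) above the separated molecules at ωB97M-V/def2-TZVP//B3LYP-D3(BJ)/def2-SVP in the gas phase.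

One choice remains, the standard state. The harmonic treatment then offers a barrier that comes to 28.5 kcal/mol in free energy (harmonic, 1 M) above the separated molecules at ωB97M-V/def2-TZVP//B3LYP-D3(BJ)/def2-SVP in the gas phase. The treatment after Grimme offers a barrier that comes to 29.7 kcal/mol in free energy (low modes after Grimme, 1 M) above the separated molecules at ωB97M-V/def2-TZVP//B3LYP-D3(BJ)/def2-SVP in the gas phase.

Where does the step lead? The path closes with a -31.9 kcal/mol reaction energy in electronic energy between the minima at the two ends of the path at B3LYP-D3(BJ)/def2-SVP in the gas phase. The two minima also show a -38.1 kcal/mol reaction energy in electronic energy between the minima at the two ends of the path at ωB97M-V/def2-TZVP//B3LYP-D3(BJ)/def2-SVP in the gas phase. The separated sides show a -43.4 kcal/mol reaction energy in electronic energy between the separate, relaxed molecules of the two sides at ωB97M-V/def2-TZVP//B3LYP-D3(BJ)/def2-SVP in the gas phase. The blind forecast of -38.0 kcal/mol for the reaction energy in electronic energy between the separate, relaxed molecules of the two sides at ωB97M-V/def2-TZVP//B3LYP-D3(BJ)/def2-SVP in the gas phase proved 5.4 kcal/mol too high.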